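Partners as drawn, before anything else: `COC(=O)[N:6]=[N+:9]=[N-:8]` and `CO[C:4](C)=[CH2:3]`. In the azide the nitrogen chain runs N6, N9, N8, with the ester group on N6 and no substituent on the terminal N8. In the alkene, C4 carries a methoxy group and a methyl group, and C3 is a bare methylene end joined to it by the double bond. Each partner has one substituted end and one bare end, so the ends can pair in two ways.

One way is `COC(=O)[N:6]=[N+:9]=[N-:8].CO[C:4](C)=[CH2:3]>>COC(=O)[N:6]1[N:9]=[N:8][CH2:3][C@@:4]1(C)OC`, the substituted carbon at substituted nitrogen path: N6-C4 forms and N8-C3 forms, closing the five-membered ring of `COC(=O)N1N=NC[C@@]1(C)OC`. The other way is `COC(=O)[N:6]=[N+:9]=[N-:8].CO[C:4](C)=[CH2:3]>>COC(=O)[N:6]1[N:9]=[N:8][C@@:4](C)(OC)[CH2:3]1`, the substituted carbon at terminal nitrogen path: N6-C3 forms and N8-C4 forms, closing the five-membered ring of `COC(=O)[N:6]1[CH2:3][C@:4](C)(OC)[N:8]=[N:9]1`. C4-C3 and N6-N9 each drop to a single bond on both paths.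

What would one say from the drawings alone? The forecaster reasoned that the ester group would make the azide poor in electrons and that the methoxy group would make the alkene rich in them. It reasoned that the filled orbital of the alkene should be concentrated on C3 and that the empty orbital of the azide should be concentrated on N8. The forecaster expected that matching these ends would pair C3 with N8 and C4 with N6. The forecaster judged that the reverse pairing would give a worse orbital match and less charge stabilization. The forecaster expected that the substituted carbon at substituted nitrogen path would have the lower barrier, with a clear gap between the two.

For everything below, energies are given in electronic energy at ωB97M-V/def2-TZVP//B3LYP-D3(BJ)/def2-SVP in the gas phase and a barrier is counted from the separated molecules, unless something else is named. On the direction, the blind forecast that the substituted carbon at substituted nitrogen path would have the lower barrier holds: the barrier in electronic energy above the separated molecules at ωB97M-V/def2-TZVP//B3LYP-D3(BJ)/def2-SVP in the gas phase on the substituted carbon at terminal nitrogen path, 27.3 kcal/mol, is higher than that on the substituted carbon at substituted nitrogen path, 19.0 kcal/mol. The blind forecast of 3.5 kcal/mol for the gap by which the substituted carbon at substituted nitrogen path would lie below the other, both barriers taken in electronic energy above the separated molecules at ωB97M-V/def2-TZVP//B3LYP-D3(BJ)/def2-SVP in the gas phase, came out 4.8 kcal/mol too small.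

Side by side, the barrier in electronic energy above the separated molecules at ωB97M-V/def2-TZVP//B3LYP-D3(BJ)/def2-SVP in the gas phase of the substituted carbon at terminal nitrogen path lies 8.3 kcal/mol above that of the substituted carbon at substituted nitrogen path. The substituted carbon at substituted nitrogen path is favoured over the substituted carbon at terminal nitrogen path, of the paths computed. The products come next, and the reaction energy in electronic energy between the separate, relaxed molecules of the two sides at ωB97M-V/def2-TZVP//B3LYP-D3(BJ)/def2-SVP in the gas phase on the substituted carbon at substituted nitrogen path, -29.2 kcal/mol, and that on the substituted carbon at terminal nitrogen path, -28.6 kcal/mol, are about the same.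

Now the saddle points. At each transition state the reacting atoms form a ring of five atoms. For what comes now, charges are IAO charges and bond orders are Wiberg bond orders in the IAO basis, at B3LYP-D3(BJ)/def2-SVP. As for position along the path, the transition state is early in both paths.

How far have the new bonds come? N6-C4 at the transition state of the substituted carbon at substituted nitrogen path, 2.41 Å, is longer than N8-C3, 2.05 Å. At the transition state of the substituted carbon at substituted nitrogen path, N6-C4 is less advanced than N8-C3. Over on the other path, N8-C4 at the transition state of the substituted carbon at terminal nitrogen path, 2.20 Å, is longer than N6-C3, 2.11 Å.

Next, the charges on the two nitrogen ends at these saddle points. The charge on N6 at the transition state of the substituted carbon at terminal nitrogen path, -0.21 e, is more positive than that at the transition state of the substituted carbon at substituted nitrogen path, -0.30 e. For the terminal atom, the charge on N8 at the transition state of the substituted carbon at terminal nitrogen path, -0.16 e, is more negative than that at the transition state of the substituted carbon at substituted nitrogen path, -0.11 e.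

Does the charge on N6 at the transition state go along with the barrier here?

In this pair the lower barrier in electronic energy above the separated molecules at ωB97M-V/def2-TZVP//B3LYP-D3(BJ)/def2-SVP in the gas phase goes with the more negative charge on N6 at the transition state.

One last pair of energies goes into these notes. The barrier in electronic energy above the separated molecules at B3LYP-D3(BJ)/def2-SVP in the gas phase on the substituted carbon at terminal nitrogen path, 19.6 kcal/mol, is higher than that on the substituted carbon at substituted nitrogen path, 10.6 kcal/mol.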